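Note to self, the step as drawn, with labels: `CC(C)(C)[C:1](=[O:9])[N-:2][N+:6]#[C:7]c1ccc(C#N)cc1>>CC(C)(C)[c:1]1[o:9][c:7](-c2ccc(C#N)cc2)[n:6][n:2]1`. A tert-butyl group sits on C1, which also carries O9 as a carbonyl oxygen and is bonded to N2, the nitrogen with the formal minus charge. N2 is bonded to N6, the nitrogen with the formal plus charge, and N6 is triple-bonded to C7. C7 carries a benzene ring with a cyano group at the para position.

As drawn, from left to right, this step is a ring closure of an N-acyl nitrile imine to a 1,3,4-oxadiazole.

Reading the two sides against each other: C7-O9 forms, and no bond breaks as drawn. C1-O9 drops to a single bond, and N2-C1 rises to a double bond. C7-N6, triple on the left, is drawn as a double bond on the right. The product holds a five-membered ring of O9, C1, N2, N6 and C7, and the formal charges are gone.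

How high is the saddle point between these two structures? What energy separates the two ends of the step? And how far do those two numbers differ from one level of theory to another?

The saddle point and the minima on both sides were optimised at B3LYP-D3(BJ)/def2-SVP, and every other level here is a single point on those structures. Unless something else is named, an energy here is an electronic energy at B3LYP-D3(BJ)/def2-SVP in the gas phase and a barrier is counted from the reactant at its lowest located minimum. The calculation gives a barrier of 6.1 kcal/mol above the reactant at its lowest located minimum, in electronic energy at B3LYP-D3(BJ)/def2-SVP in the gas phase. For the two ends of the step it has a reaction energy that comes to -33.5 kcal/mol between the reactant and the product, each at its lowest located minimum, in electronic energy at B3LYP-D3(BJ)/def2-SVP in the gas phase. These are my reference values for the shifts.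

Now the single points, one level after another. Two of the levels share a basis set, so I take them in a row. The first of the pair comes out with a barrier of 5.2 kcal/mol above the reactant at its lowest located minimum, in electronic energy at B3LYP/6-31G(d)//B3LYP-D3(BJ)/def2-SVP in the gas phase. Beside that barrier stands a reaction energy that comes to -36.5 kcal/mol between the reactant and the product, each at its lowest located minimum, in electronic energy at B3LYP/6-31G(d)//B3LYP-D3(BJ)/def2-SVP in the gas phase. Set against B3LYP-D3(BJ)/def2-SVP, B3LYP/6-31G(d)//B3LYP-D3(BJ)/def2-SVP moves the barrier, counted from the reactant at its lowest located minimum, by 0.9 kcal/mol: the two values count as about the same; both barriers are in electronic energy in the gas phase.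

The second of the pair has a barrier of 6.5 kcal/mol above the reactant at its lowest located minimum, in electronic energy at M06-2X/6-31G(d)//B3LYP-D3(BJ)/def2-SVP in the gas phase. The two ends of the step are then separated by a reaction energy that comes to -43.7 kcal/mol between the reactant and the product, each at its lowest located minimum, in electronic energy at M06-2X/6-31G(d)//B3LYP-D3(BJ)/def2-SVP in the gas phase. Set against B3LYP-D3(BJ)/def2-SVP, M06-2X/6-31G(d)//B3LYP-D3(BJ)/def2-SVP moves the barrier, counted from the reactant at its lowest located minimum, by 0.4 kcal/mol: the two values count as about the same; both barriers are in electronic energy in the gas phase.

The remaining level uses a basis set of its own and comes out with a barrier of 6.0 kcal/mol above the reactant at its lowest located minimum, in electronic energy at ωB97X-D/6-311+G(d,p)//B3LYP-D3(BJ)/def2-SVP in the gas phase. For the ends of the step, the entry is a reaction energy that comes to -39.9 kcal/mol between the reactant and the product, each at its lowest located minimum, in electronic energy at ωB97X-D/6-311+G(d,p)//B3LYP-D3(BJ)/def2-SVP in the gas phase. Set against B3LYP-D3(BJ)/def2-SVP, ωB97X-D/6-311+G(d,p)//B3LYP-D3(BJ)/def2-SVP moves the barrier, counted from the reactant at its lowest located minimum, by 0.1 kcal/mol: the two values count as about the same; both barriers are in electronic energy in the gas phase.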